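Before anything happens, read the groups on the reacting atoms in the reaction as drawn: `C/[CH:5]=[N+:1](/C)[O-:3].FC(F)(F)[C:7]#[CH:8]>>C[C@H:5]1[N:1](C)[O:3][C:7](C(F)(F)F)=[CH:8]1`.

The step drawn here, read from left to right, is a 1,3-dipolar cycloaddition of a nitrone to an alkyne.

What do you see at C5? It carries a methyl group and one hydrogen, and a double bond joins it to N1. N1 has a methyl group of its own and the formal positive charge, and the O3 attached to it has the formal negative charge. Now turn to the other molecule. You find the trifluoromethyl group on C7 and one hydrogen on C8, with a triple bond between these two carbons.

Which bonds must change? Two new bonds form: C5-C8, at the alkyne end that bears the hydrogen, and O3-C7, at the end that bears the trifluoromethyl group. C5-N1 drops to a single bond, and C8-C7 drops to a double bond. What do you get in the product? You get a five-membered ring that runs through C5, N1, O3, C7 and C8. N1 and O3 carry no formal charge there, and C5 is drawn as a stereocentre.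

No structure was relaxed in a solvent model: each such model acts on the gas-phase geometries as they are; each barrier stands above the separated molecules; one level serves throughout, B3LYP-D3(BJ)/def2-SVP, and the energies are electronic.

This step's barrier is 5.0 kcal/mol in the gas phase and 7.1 kcal/mol in a conductor-like polarizable continuum model of acetonitrile, a shift of +2.1 kcal/mol with the change of medium.

In the class as counted, 473 steps, the median shift of the barrier is +3.8 kcal/mol; eight of ten lie between +2.3 kcal/mol and +5.1 kcal/mol; this step is one of the counted; it lies below that span.

With a further step of the class in view, the estimate of the barrier in the conductor-like model of acetonitrile is the value in the gas phase plus 3.8 kcal/mol; the margin on that is 1.5 kcal/mol (so far does the span reach from its median); that margin is on the change of medium alone.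

Taking this step as the case, 5.0 kcal/mol plus 3.8 kcal/mol is 8.8 kcal/mol, beside 7.1 kcal/mol computed in the conductor-like model of acetonitrile, and that leaves 1.7 kcal/mol, outside the margin; with nothing added the gap would be 2.1 kcal/mol.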